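I start with what is drawn. The diene is `F[C:5]([CH:2]=[CH2:8])=[CH2:6]`. Its ends are the methylene carbons C8 and C6, its inner carbons are C2 and C5, and the fluorine sits on C5. The other molecule is `O=C1CC[CH:4]=[C:7]1Br`, a five-membered ring with a ketone. Its alkene carbons are C4 and C7; C7 carries the bromine and is bonded to the carbonyl carbon.

Now the bonds. C8-C4 forms. C6-C7 forms. C2-C5 rises to a double bond. C8-C2 drops to a single bond, C5-C6 drops to a single bond, C4-C7 drops to a single bond. The reacting atoms make a ring of six at the transition state, and the path treated is the exo one. The product is `O=C1CC[C@@H]2CC=C(F)C[C@]12Br`.

What would one say without numbers? The forecaster reasoned that the fluorine should do little for the diene's reactivity. It reasoned that the ketone should speed the reaction, while the bromine at C7 and the quaternary centre made there should count against it. The barrier was expected to be ordinary for a cycloaddition of this kind. The forecaster thought that trading two pi bonds for two sigma bonds should release much energy, and that the fused bicycle with bromine at the fusion carbon should take some of it back.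

I need a convention before any energy: barriers are counted from the separated molecules; unless something else is named they are given in electronic energy, in the gas phase, at ωB97M-V/def2-TZVP//B3LYP-D3(BJ)/def2-SVP. For this saddle point I get a barrier of 23.4 kcal/mol in electronic energy above the separated molecules at ωB97M-V/def2-TZVP//B3LYP-D3(BJ)/def2-SVP in the gas phase. On the height, the blind forecast of 22.0 kcal/mol for the barrier in electronic energy above the separated molecules at ωB97M-V/def2-TZVP//B3LYP-D3(BJ)/def2-SVP in the gas phase was 1.4 kcal/mol too low, which counts as a hit. The blind forecast of -35.0 kcal/mol for the reaction energy in electronic energy between the separate, relaxed molecules of the two sides at ωB97M-V/def2-TZVP//B3LYP-D3(BJ)/def2-SVP in the gas phase was 9.0 kcal/mol too high.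

Next I change the kind of energy, one step at a time. With zero-point energy, going from electronic energy to electronic energy with zero-point energy at B3LYP-D3(BJ)/def2-SVP in the gas phase raises the barrier, counted from the separated molecules, by 1.5 kcal/mol. For enthalpy, going from electronic energy to enthalpy at B3LYP-D3(BJ)/def2-SVP in the gas phase moves the barrier, counted from the separated molecules, by 0.7 kcal/mol, which counts as about the same. Then free energy: going from electronic energy to free energy (harmonic, 1 atm) at B3LYP-D3(BJ)/def2-SVP in the gas phase raises the barrier, counted from the separated molecules, by 15.2 kcal/mol. The harmonic value comes out as a barrier of 38.6 kcal/mol in free energy (harmonic, 1 atm) above the separated molecules at ωB97M-V/def2-TZVP//B3LYP-D3(BJ)/def2-SVP in the gas phase. Grimme's treatment places each vibration's entropy between that of a harmonic oscillator and that of a free rotor, closer to the rotor the softer the vibration, while zero-point energy and enthalpy stay harmonic. With it the calculation has a barrier of 39.0 kcal/mol in free energy (low modes after Grimme, 1 atm) above the separated molecules at ωB97M-V/def2-TZVP//B3LYP-D3(BJ)/def2-SVP in the gas phase. At the other standard state I note a barrier of 37.1 kcal/mol in free energy (low modes after Grimme, 1 M) above the separated molecules at ωB97M-V/def2-TZVP//B3LYP-D3(BJ)/def2-SVP in the gas phase.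

Now other levels on the same geometries: the barrier in electronic energy above the separated molecules in the gas phase, always with the saddle point and the minima on both sides as optimised at B3LYP-D3(BJ)/def2-SVP, comes to 16.8 kcal/mol at B3LYP-D3(BJ)/def2-SVP, 16.5 kcal/mol at B3LYP-D3(BJ)/6-31G(d), 19.6 kcal/mol at M06-2X/6-31G(d), 15.0 kcal/mol at PBE0-D3(BJ)/def2-SVP and 23.4 kcal/mol at ωB97M-V/def2-TZVP. Against the geometry's own level, going from B3LYP-D3(BJ)/def2-SVP to M06-2X/6-31G(d)//B3LYP-D3(BJ)/def2-SVP, in electronic energy in the gas phase, raises the barrier, counted from the separated molecules, by 2.8 kcal/mol. Likewise, going from B3LYP-D3(BJ)/def2-SVP to PBE0-D3(BJ)/def2-SVP//B3LYP-D3(BJ)/def2-SVP, in electronic energy in the gas phase, lowers the barrier, counted from the separated molecules, by 1.8 kcal/mol.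

The medium remains. For acetonitrile, going from the gas phase to the SMD (solvation model based on density) continuum model of acetonitrile at B3LYP-D3(BJ)/def2-SVP, in electronic energy, moves the barrier, counted from the separated molecules, by 0.7 kcal/mol, which counts as about the same. For toluene, going from the gas phase to the SMD (solvation model based on density) continuum model of toluene at B3LYP-D3(BJ)/def2-SVP, in electronic energy, moves the barrier, counted from the separated molecules, by 0.4 kcal/mol, which counts as about the same.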